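Notes to self on a carbon shift from carbon to oxygen. The reactant is `[H]/N=C(/N)C(=C)C(N)=O`, with labels `[H]/N=[C:3](/N)[C:2](=C)[C:9](N)=[O:8]`. C2 is the inner carbon of a terminal alkene and carries two groups. One is the amidine carbon C3, which holds an imine nitrogen and an amino group. The other is the amide carbon C9, which holds an amino group and the carbonyl oxygen O8. The product is `[H]/N=[C:3](/N)[O:8][C:9](N)=[C:2]=C`. There C3 sits on O8, and C2 has become the middle carbon of an allene.

Reading the bonds off the drawings: C3-O8 forms and C3-C2 breaks. C9-C2 rises to a double bond, and C9-O8 drops to a single bond. The reacting atoms C3, C2, C9 and O8 make a ring of four atoms at the transition state.

What would one expect from the structures alone? The forecaster reasoned that a thermal shift of a carbon group through a four-membered arrangement is electronically disfavoured, so the barrier should be high. It reasoned that the nitrogens on C3 could steady positive character there, and that the amino group on C9 could push electron density toward O8, so the cost should be eased somewhat. The forecaster thought that trading the conjugated amide for an allene costs stability, so the product should lie above the reactant and the transition state should be late. The forecaster pictured C3 as held by both partners throughout, so making and breaking were expected to go together. The forecaster also expected one smooth stage with nothing like an intermediate on the way.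

Conventions, once, so I can reuse these notes: the bond orders are of Wiberg's kind, in the IAO basis and the charges are IAO charges. Also, energies are given in electronic energy at B3LYP-D3(BJ)/def2-SVP in the gas phase, unless something else is named, and a barrier is counted from the minimum at the reactant end of the path.

Now along the path, watching where C3 stands between its old partner C2 and its new partner O8. For a point in the middle of the stretch the calculation gives this situation around C3: at 48% of the stretch of the path in which the bonds change the electronic energy at B3LYP-D3(BJ)/def2-SVP in the gas phase is 70.1 kcal/mol above the minimum at the reactant end of the path, with C3-O8 at 2.00 Å (bond order 0.20), C3-C2 at 2.09 Å (0.54).

Where is the top, and what does it cost? The calculation gives a 78.6 kcal/mol barrier in electronic energy above the minimum at the reactant end of the path at B3LYP-D3(BJ)/def2-SVP in the gas phase. Single points on the same geometries give an 80.8 kcal/mol barrier in electronic energy above the minimum at the reactant end of the path at ωB97M-V/def2-TZVP//B3LYP-D3(BJ)/def2-SVP in the gas phase. On the height: the blind forecast of 48.0 kcal/mol for the barrier in electronic energy above the minimum at the reactant end of the path at B3LYP-D3(BJ)/def2-SVP in the gas phase came out 30.6 kcal/mol too low. On the location of the top: the blind forecast that the transition state would be late holds: judged by how far the bond changes have come, the transition state is late.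

Next thing to look at is the product end, where C3 should be checked against both O8 and C2 once again. According to the calculation, at 99% of the stretch of the path in which the bonds change the electronic energy at B3LYP-D3(BJ)/def2-SVP in the gas phase is 59.2 kcal/mol above the minimum at the reactant end of the path, with C3-O8 at 1.45 Å (bond order 0.86), C3-C2 at 2.55 Å (0.02).

Two questions are left over from the start. On the sequence of the two bonds at C3: the blind forecast that the two bonds would change together along the path has the numbers leaning against it: the bond orders in the middle of the stretch put the breaking of C3-C2 ahead of the forming of C3-O8, though the lead is not wide enough on every measure for a firm call. On the form of the path as a whole: the forecast that the path would run in one stage holds: along the path the bonds change in one stage.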